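Start with what the forecaster could see, and what it could not. It had the two drawn molecules, the list of bonds that change, and the question; it had no number from any calculation. You have the same drawing in front of you, `C[C-:3]=[N+:1]=[O:2].C=[C:8]=[NH:4]>>C=[C:8]1[O:2][N:1]=[C:3](C)[NH:4]1`, and you need the names: partner A is `C[C-:3]=[N+:1]=[O:2]`, which bears N1, O2 and C3, and partner B is `C=[C:8]=[NH:4]`, which bears N4 and C8. Two new bonds are drawn. N4-C3 forms and C8-O2 forms, and the product `C=C1NC(C)=NO1` holds a ring of five atoms with a methylene group outside it.

How did the reasoning go from there? The forecaster reasoned that both pairings were matched in polarity. It thought that the lone pair on the nitrogen of partner B would reach for the carbon end of partner A, and that the oxygen end would reach for the central carbon of the cumulene. The forecaster judged the nitrogen-carbon contact to be the stronger and more direct of the two, so it expected a shorter distance there and a longer one at the carbon-oxygen contact. What about the position of the saddle point? The forecaster pictured two high-energy molecules closing to a stable heterocycle with a large release of energy, so it expected an early transition state. On the barrier, the forecaster argued that additions of this kind of dipole to plain alkenes were already easy and that the cumulene should react more readily still, so the climb should be low.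

Now to the optimised saddle point, where the reacting atoms form a ring of five atoms and the vibrational analysis shows a single imaginary frequency of 456i cm-1. Take the nitrogen-carbon contact: the geometry has an N4-C3 distance of 2.08 Å at the transition state. The forecast of 2.05 Å for N4-C3 is 0.03 Å shorter than the calculated value and counts as a hit. And the other contact? There you find a C8-O2 distance of 2.20 Å. For that second length, the forecast of 2.35 Å for C8-O2 is 0.15 Å longer than the calculated value and counts as a hit.

How far have the bonds come at this point? One convention is needed here: the bond orders are of Wiberg's kind, in the IAO basis and the charges are IAO charges, at B3LYP-D3(BJ)/def2-SVP. In these terms N4-C3 stands at 27% of its change in bond order at the transition state, and C8-O2 stands at 23% of its change in bond order. As to where the saddle point lies on the path, the blind forecast that the transition state would be early holds: this is an early transition state.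

What does it cost to get there? A word on the bookkeeping: unless something else is named, an energy here is an electronic energy at ωB97M-V/def2-TZVP on geometries from B3LYP-D3(BJ)/def2-SVP in the gas phase, and a barrier is counted from the separated molecules. Splitting the climb into its parts, bending partner A into shape takes an electronic distortion energy of partner A of 22.4 kcal/mol at B3LYP-D3(BJ)/def2-SVP in the gas phase. Its counterpart needs an electronic distortion energy of partner B of 5.9 kcal/mol at B3LYP-D3(BJ)/def2-SVP in the gas phase. Set against these stands an electronic interaction energy of -14.5 kcal/mol between the two distorted partners at the transition state at B3LYP-D3(BJ)/def2-SVP in the gas phase. On the geometry's own level the result is a barrier of 13.9 kcal/mol in electronic energy above the separated molecules at B3LYP-D3(BJ)/def2-SVP in the gas phase. The single-point energies yield a barrier of 16.9 kcal/mol in electronic energy above the separated molecules at ωB97M-V/def2-TZVP//B3LYP-D3(BJ)/def2-SVP in the gas phase. On the height of the climb, the blind forecast of 9.0 kcal/mol for the barrier in electronic energy above the separated molecules at ωB97M-V/def2-TZVP//B3LYP-D3(BJ)/def2-SVP in the gas phase lies 7.9 kcal/mol under the calculated value.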